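The structures as drawn, `[c:1]1(c2[nH]c(Cc3ccccc3)nc2c(cc1C(C)(C)C)C)[O-:6].C[CH2:2][Br:9]>>c12nc(Cc3ccccc3)[nH]c2[c:1]([O:6][CH2:2]C)c(C(C)(C)C)cc1C.[Br-:9]`, place the anionic oxygen O6 on the ring carbon C1 of the substrate. One ring neighbour of C1 bears a tert-butyl group; the other is a fusion carbon bonded to the ring nitrogen that carries hydrogen. That fused ring has five atoms and holds a benzyl group on the carbon between its two nitrogens. In the bromoethane, C2 is the methylene carbon, carrying a methyl group and Br9. One bond forms, O6-C2, and one breaks, C2-Br9. In the product, C1 bears an ethoxy group and Br9 stands alone as bromide. The drawing shows a displacement of halide from an alkyl halide by an aryloxide.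

What separates O6, C2 and Br9 at the saddle? For the carbon-bromine bond the calculation yields C2-Br9 measuring 1.98 Å in the path's first minimum, and for the oxygen-carbon bond an O6-C2 distance of 1.43 Å at the product end of the path. Between these two pictures stands a structure with lengths of 2.10 Å for O6-C2 and 2.40 Å for C2-Br9 at the saddle.

Distances alone leave open how far each bond has changed in that structure. Bond orders (Wiberg) and charges are those of GFN2-xTB. The optimised structure shows a bond order of 0.32 for O6-C2 at the saddle, beside a bond order of 0.52 for C2-Br9. The bond from the ring carbon to the oxygen, drawn single on both sides, comes to a bond order of 1.27 for C1-O6.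

Which partner gives up charge? The substrate has given up charge at the transition state, and the bromoethane has taken up charge at the transition state.

How high, then, is the barrier? The source of both geometries and energies is OrbMol v2, which is a neural network potential. For the energy, values are gas-phase free energy (Grimme's treatment of low modes, 1 atm and 298 K), measured from the partners' complex, unless said otherwise. The step comes out with a barrier of 13.1 kcal/mol. The path was traced from one starting conformer. The potential aims to copy ωB97M-V in def2-TZVPD.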